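`C=CC[N+:4](=[CH2:7])[O-:8].C[C:6]([N+](=O)[O-])=[CH2:3]`

The ring of atoms to keep in view: at the saddle point the reacting atoms N4, C7, C6, C3 and O8 form a ring of five, and the shape of this transition state is endo. The step as drawn: `C=CC[N+:4](=[CH2:7])[O-:8].C[C:6]([N+](=O)[O-])=[CH2:3]>>C=CC[N:4]1[CH2:7][C@@:6](C)([N+](=O)[O-])[CH2:3][O:8]1`.

Left side, two molecules. The nitrone `C=CC[N+:4](=[CH2:7])[O-:8]` carries an allyl group on N4, has C7 as an unsubstituted methylene end double-bonded to N4, and has O8 on N4. Formally N4 holds the positive charge and O8 the negative one. The alkene `[CH2:3]=[C:6](C)[N+](=O)[O-]` has C3 as an unsubstituted methylene end double-bonded to C6, and C6 carries both a methyl group and a nitro group. Right side, one molecule: `C=CCN1C[C@@](C)([N+](=O)[O-])CO1`.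

As drawn, from left to right, this step is a 1,3-dipolar cycloaddition of a nitrone to an alkene.

Now walk round the atoms. Two bonds form: C7-C6 and O8-C3. C7-N4 drops to a single bond, and C6-C3 drops to a single bond. N4-O8 is drawn single on both sides, so the drawings alone tell me nothing about that bond.

Reading the ring of the product from N4: N4 to C7, C7 to C6, C6 to C3, C3 to O8, and O8 back to N4. Mind the orientation, which is easy to mix up when I come back to this. The oxygen of the nitrone ends up on C3, the unsubstituted end of the alkene. The methylene carbon of the nitrone, C7, ends up on C6, the carbon with the methyl and nitro groups.

In the product, C6 has no hydrogen: its four neighbours are the methyl carbon, the nitro nitrogen, C7 and C3, and it is drawn with a defined configuration. C3 and C7 each keep their two hydrogens. N4 is neutral as drawn, with three single bonds: to the allyl group, to C7 and to O8. The formal charges at N4 and O8 are gone. The nitro group stays on C6 and is drawn alike on both sides. The carbon-carbon double bond of the allyl group stands outside the reacting atoms and is also drawn alike on both sides.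

Energies are electronic, at B3LYP-D3(BJ)/def2-SVP in the gas phase, counted from the complex of the two partners; how far a bond has come means the share made of its change in Wiberg bond order between the path's two ends. The step has a barrier of 10.7 kcal/mol and a reaction energy of -19.7 kcal/mol. The saddle point in numbers: C7-C6 2.24 Å (bond order 0.32) and O8-C3 1.90 Å (bond order 0.50). At the saddle point the two forming bonds have come 41% of their way on the mean; its class, 415 steps computed alike, has a median of 39%, with eight of ten from 30% to 42%: this step lies at the upper edge of that span, within a point of its end. Halved at the median of their reaction energies, -20.9 kcal/mol, these steps show a median of 37% at the saddle points of the more downhill half and of 41% in the other half: in this class the bonds have come less far at the saddle points of the more downhill steps; this step is of the less downhill half. Three classes computed alike, in the order of their median reaction energies, each with that median and with the median of how far the bonds have come at its saddle points: a Diels-Alder reaction, 3,848 steps: -34.9 kcal/mol, 35%; this step's class, 415 steps: -20.9 kcal/mol, 39%; a 1,3-shift of a silyl group from nitrogen to oxygen, 46 steps: +9.2 kcal/mol, 51%. Eight of ten or more of the steps of this step's class keep within 9 points of its median; allow for as much on a next step of the class; less far the more downhill that next step is.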